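At the reactant end of the path the molecule is still whole, with every bond as drawn on the left of this scheme: `C1CC1[C@@H:4]1[CH:6]=[CH:1][CH2:7]1>>C1CC1/[CH:4]=[CH:6]/[CH:1]=[CH2:7]`. As drawn, from left to right, this step is an electrocyclic ring opening of a cyclobutene. The reactant holds two rings, a four-membered one with a double bond and a three-membered one with none, and a single carbon-carbon bond joins them. Going round the unsaturated ring, the atoms run C4, C6, C1, C7 and back to C4. C6 and C1 are the two alkene carbons, each with one hydrogen, and C6-C1 is the double bond of the reactant. C7 is a methylene carbon with no substituent, joined to C1 and to C4. C4 carries one hydrogen and the cyclopropyl group, and it is the one stereocentre of the reactant, drawn with a defined configuration. The cyclopropyl group is the one substituent on the labelled atoms; its own carbons carry no label, and none of its bonds stands among those that change. The neighbours of C4 in the ring are C6, an alkene carbon, and C7, the methylene.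

Four bonds change in this step, all of them among the four labelled carbons. C4-C7, the single bond between the substituted carbon and the methylene, breaks. C6-C1 drops to a single bond. C4-C6 rises to a double bond, and C1-C7 rises to a double bond. No bond forms between atoms that were unbonded in the reactant. The atoms themselves stay the same, seven carbons on each side, and the two structures are isomers. The product is an open chain running C4, C6, C1, C7, with double bonds at C4-C6 and C1-C7 and the single bond C6-C1 between them: a conjugated diene. C7 is now a terminal methylene. C4 keeps the cyclopropyl group and one hydrogen, and C4-C6 is drawn trans, with the cyclopropyl group on C4 and C1 on C6 at opposite sides of the double bond. The three-membered ring is intact on both sides of the arrow. C4 is no longer a stereocentre in the product, where the drawn stereochemistry is that of the trans double bond.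

Energies are electronic, at B3LYP-D3(BJ)/def2-SVP in the gas phase, counted from the minimum at the reactant end of the path; how far a bond has come means the share made of its change in Wiberg bond order between the path's two ends. 30.9 kcal/mol is the barrier, -11.8 kcal/mol the reaction energy. The saddle point in numbers: C4-C7 2.14 Å (bond order 0.60). The breaking bond has come 43% of its way at the saddle point; the 210 steps of its class computed alike show a median of 45%, eight of ten between 41% and 49%: this step lies inside that span. Cut in two at their median reaction energy, -9.5 kcal/mol, these steps part so: the more downhill half has its saddle points at a median of 46%, the other half at 43%: 3 points apart, the more downhill half the further along, but step by step no tie bears it out (a correlation of +0.08 between reaction energy and progress): in this class the two halves do not part clearly; this step is of the more downhill half. Beside two other classes computed alike, from the most downhill on, each with its median reaction energy and the median of how far the bonds have come at its saddle points: an epoxidation of an alkene by a peracid (the Prilezhaev reaction), 120 steps: -52.6 kcal/mol, 28%; a propargyl Claisen-type [3,3]-sigmatropic rearrangement to an allene, 120 steps: -24.9 kcal/mol, 38%; this step's class, 210 steps: -9.5 kcal/mol, 45%. On a next step of this step's class allow for 4 points to either side of the class's median: eight of ten or more of its steps lie within that.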